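`C[C:2](C)([S@+:1]([CH2-:5])[C:9](F)(F)F)[CH3:3]`

Sulfur S1 carries a formal positive charge and three carbon substituents: the trifluoromethyl group through C9, the carbon C2, and the methylene end C5, which bears the formal negative charge. C2 holds two methyl groups and a third carbon, C3, and H3 is one of the hydrogens on C3. The reaction as drawn is `C[C:2](C)([S@+:1]([CH2-:5])[C:9](F)(F)F)[CH3:3]>>F[C:9](F)(F)[S:1][CH3:5].C[C:2](C)=[CH2:3]`. In the drawing, H3-C5 forms, H3-C3 breaks, C2-S1 breaks and C3-C2 rises to a double bond. The trifluoromethyl group remains on S1, whose two carbon neighbours in the product are C5 and C9, and C5 now carries a third hydrogen. As drawn, from left to right, this step is an alpha',beta elimination of a free sulfonium ylide over five centres, the ylide carbon taking the beta hydrogen, giving an alkene and a sulfide.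

A single saddle point lies between the ylide and the two products, yet its height can be quoted in several ways. From which point on the reactant side is the height counted? What does each level of theory give on the same geometries? How far does a continuum solvent move the number?

Unless something else is named, an energy here is an electronic energy at ωB97M-V/def2-TZVP on geometries from B3LYP-D3(BJ)/def2-SVP in the gas phase and a barrier is counted from the reactant at its lowest located minimum. The calculation gives a barrier that comes to 20.0 kcal/mol above the reactant at its lowest located minimum, in electronic energy at ωB97M-V/def2-TZVP//B3LYP-D3(BJ)/def2-SVP in the gas phase for the climb to the saddle point. The reactant is one molecule, and this count starts from that molecule. A second starting point is the minimum at the reactant end of the path, and from there the calculation has a barrier that comes to 20.0 kcal/mol above the minimum at the reactant end of the path, in electronic energy at ωB97M-V/def2-TZVP//B3LYP-D3(BJ)/def2-SVP in the gas phase.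

The level of theory comes next. The barrier in electronic energy above the reactant at its lowest located minimum in the gas phase, always with the saddle point and the minima on both sides as optimised at B3LYP-D3(BJ)/def2-SVP, comes to 10.7 kcal/mol at B3LYP-D3(BJ)/def2-SVP, 11.9 kcal/mol at B3LYP-D3(BJ)/6-31G(d), 17.4 kcal/mol at M06-2X/6-311+G(d,p), 19.6 kcal/mol at M06-2X/def2-TZVP and 20.0 kcal/mol at ωB97M-V/def2-TZVP. Each value can also be read as a shift against the level on which the geometries were optimised. With B3LYP-D3(BJ)/def2-SVP as the reference, B3LYP-D3(BJ)/6-31G(d)//B3LYP-D3(BJ)/def2-SVP gives a barrier, counted from the reactant at its lowest located minimum, that is 1.2 kcal/mol higher, in electronic energy in the gas phase. In the second comparison, with B3LYP-D3(BJ)/def2-SVP as the reference, M06-2X/6-311+G(d,p)//B3LYP-D3(BJ)/def2-SVP gives a barrier, counted from the reactant at its lowest located minimum, that is 6.7 kcal/mol higher, in electronic energy in the gas phase. In the third comparison, with B3LYP-D3(BJ)/def2-SVP as the reference, M06-2X/def2-TZVP//B3LYP-D3(BJ)/def2-SVP gives a barrier, counted from the reactant at its lowest located minimum, that is 8.9 kcal/mol higher, in electronic energy in the gas phase.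

The continuum models come last, two for each of two solvents. Going from the gas phase to a conductor-like polarizable continuum model of acetonitrile at B3LYP-D3(BJ)/def2-SVP, in electronic energy, raises the barrier, counted from the reactant at its lowest located minimum, by 1.3 kcal/mol. With the second model of that solvent, going from the gas phase to the SMD (solvation model based on density) continuum model of acetonitrile at B3LYP-D3(BJ)/def2-SVP, in electronic energy, raises the barrier, counted from the reactant at its lowest located minimum, by 1.4 kcal/mol. For the other solvent, going from the gas phase to a conductor-like polarizable continuum model of toluene at B3LYP-D3(BJ)/def2-SVP, in electronic energy, moves the barrier, counted from the reactant at its lowest located minimum, by 0.7 kcal/mol: the two values count as about the same. With its second model, going from the gas phase to the SMD (solvation model based on density) continuum model of toluene at B3LYP-D3(BJ)/def2-SVP, in electronic energy, moves the barrier, counted from the reactant at its lowest located minimum, by 0.4 kcal/mol: the two values count as about the same.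

The path ends at the sulfide `CSC(F)(F)F` and the alkene `C=C(C)C`. The step has a reaction energy that comes to -39.7 kcal/mol between the minima at the two ends of the path, in electronic energy at B3LYP-D3(BJ)/def2-SVP in the gas phase. The step also has a reaction energy that comes to -36.8 kcal/mol between the minima at the two ends of the path, in electronic energy at ωB97M-V/def2-TZVP//B3LYP-D3(BJ)/def2-SVP in the gas phase.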